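On seeing `[C@H]1(NCC#C)CCC(c2nc([C:5]#[CH:3])sc2)=C1C.Fc1ccc(cc1)C[N:8]=[N+:1]=[N-:6]>>c1(nc(C2CC[C@H](NCC#C)C=2C)cs1)-[c:5]1[cH:3][n:6][n:1][n:8]1Cc1ccc(F)cc1`, the forecaster thought of a thermal ring closure in a single step, with no catalyst. The forecaster had the structures, the changing bonds, the method and the questions, and no number. The forecaster reasoned that bending both the azide and the alkyne would cost energy, and that the azide's delocalisation would start to suffer. The forecaster reasoned that the thiazole on the alkyne would stabilise the distorted transition state slightly. It argued that the benzyl group next to the thiazole would push the barrier up a little, and that a favourable contact between the two rings could offset part of that. Some attraction between the two partners should be lost at the saddle point, and that loss should raise the barrier. The forecaster judged these effects as a whole and named one figure for the barrier.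

The forecaster then turned to the two forming bonds. The forecaster expected the substituted centres C5 and N8 to stay further apart, because the groups on them would repel each other. It reasoned that the unsubstituted C3 could come closer to the terminal nitrogen N6. The forecaster expected a greater distance for C5-N8 than for C3-N6.

In kind, the step is a cycloaddition of an azide to a terminal alkyne that gives the 1,5-triazole.

In the drawing, C5 sits on the thiazole ring and C3 carries the terminal hydrogen. N8 is the azide nitrogen bonded to the benzyl carbon, N6 is the terminal nitrogen, and N1 stands between them. C3-N6 and C5-N8 are the two new bonds. The product holds the new triazole ring, with the benzyl group on the nitrogen next to the carbon that bears the thiazole. The second alkyne, on the amine side chain, appears unchanged in the product, and so does the cyclopentene ring with its methyl group.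

The neural network potential OrbMol v2 supplied geometries and energies. The potential approximates ωB97M-V/def2-TZVPD. Geometries and energies both include a correction from a small network trained on related steps at the potential's target DFT level.

Gas-phase electronic energy is meant, counted from the partners' complex.

The calculation finds a barrier of 23.4 kcal/mol, and the blind guess of 21.0 kcal/mol for the barrier lay 2.4 kcal/mol too low. The step as a whole carries a reaction energy that comes to -68.9 kcal/mol between the path's two minima. The barrier counts from a single arrangement and conformer of the partners, and a lower one is not ruled out.

Now the bonds themselves. Wiberg bond orders and charges were computed with GFN2-xTB. The two new bonds appear as C3-N6 with a bond order of 0.32 at the transition state and C5-N8 with a bond order of 0.24. The old bonds of the alkyne and the azide appear as C5-C3 with a bond order of 2.50, N8-N1 with a bond order of 1.48 and N1-N6 with a bond order of 2.05.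

The finished ring has C3-N6 of length 1.35 Å at the end of the path and a C5-N8 distance of 1.35 Å at the product end of the path.

Back to the saddle point for the two lengths at issue. The optimised structure has C3-N6 measuring 2.10 Å at the saddle point; the guess of 2.10 Å for C3-N6 came out right to the printed digit. On the thiazole side of the alkyne, the same structure has C5-N8 of length 2.15 Å in the transition state; the guess of 2.20 Å for C5-N8 was 0.05 Å too long.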